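Student: If I quote a barrier for this rearrangement, how far does the number depend on the level it comes from?

Let us look at the step before any energy. The reactant `[H]/[N:5]=[N:6]/[CH:4]([OH:7])[NH2:3]` has one carbon, C4, at its centre. C4 carries the hydroxyl oxygen O7, the amino nitrogen N3 and the diazene nitrogen N6, and N6 is doubly bonded to the terminal nitrogen N5, which holds one hydrogen. H3 is one of the hydrogens on N3. In the product `[H]/[N:3]=[CH:4]/[N:6]([NH2:5])[OH:7]` the hydroxyl group sits on N6, and the former H3 sits on N5. Read off the two drawings, two bonds form and two bonds break. N5-H3 forms and N3-H3 breaks, which moves the hydrogen from one end of the chain to the other. N6-O7 forms and C4-O7 breaks, which shifts the hydroxyl group from carbon to the neighbouring nitrogen. C4-N3 rises to a double bond, and N6-N5 drops to a single bond. At the saddle point the reacting atoms form a ring of six atoms.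

The structures of the saddle point and of the minima on both sides were optimised at B3LYP-D3(BJ)/def2-SVP; the two further levels are single points on those structures. Before any energy enters, the convention: barriers are counted from the minimum at the reactant end of the path; unless something else is named they are given in electronic energy, in the gas phase, at B3LYP-D3(BJ)/def2-SVP.

What does leaving out the dispersion term do to the barrier of this step? In the calculation, set against B3LYP-D3(BJ)/def2-SVP, B3LYP/def2-SVP//B3LYP-D3(BJ)/def2-SVP moves the barrier, counted from the minimum at the reactant end of the path, by 0.2 kcal/mol, which counts as about the same, both in electronic energy in the gas phase. And what does the third level do? Here, set against B3LYP-D3(BJ)/def2-SVP, M06-2X/def2-TZVP//B3LYP-D3(BJ)/def2-SVP raises the barrier, counted from the minimum at the reactant end of the path, by 8.0 kcal/mol, both in electronic energy in the gas phase.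

Now the barriers themselves, in the same order of levels: keeping the structures of the saddle point and of the minima on both sides as B3LYP-D3(BJ)/def2-SVP gave them, the barrier in electronic energy above the minimum at the reactant end of the path in the gas phase is 50.9 kcal/mol at B3LYP-D3(BJ)/def2-SVP, 51.1 kcal/mol at B3LYP/def2-SVP and 58.9 kcal/mol at M06-2X/def2-TZVP.

How does the reaction energy come out at each of the three? At the geometry's own level the computed result is a 27.9 kcal/mol reaction energy in electronic energy between the minima at the two ends of the path at B3LYP-D3(BJ)/def2-SVP in the gas phase. The first single point yields a 27.8 kcal/mol reaction energy in electronic energy between the minima at the two ends of the path at B3LYP/def2-SVP//B3LYP-D3(BJ)/def2-SVP in the gas phase. The other single point yields a 31.5 kcal/mol reaction energy in electronic energy between the minima at the two ends of the path at M06-2X/def2-TZVP//B3LYP-D3(BJ)/def2-SVP in the gas phase.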